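`C1CC[CH:3]([C:8]([N:1]([C@H:4](CCN2CCCC2)C)[CH2:2][c:5]2c(n(C)c3c(cccc3)[cH:9]2)=O)=[O:6])[CH2:7]C1`

Every bond stays put across this step, and start and end share one drawing: a quinolinone ring with a methyl on its nitrogen, a methylene C2 running from C5 to the amide nitrogen N1, a branched C4 on N1 bearing a methyl and a chain that ends in a pyrrolidine ring, and a cyclohexane ring joined through C3 to the carbonyl carbon C8.

`C1CC[CH:3]([C:8]([N:1]([C@H:4](CCN2CCCC2)C)[CH2:2][c:5]2c(n(C)c3c(cccc3)[cH:9]2)=O)=[O:6])[CH2:7]C1`

The moving part is C8-N1, the bond between that carbonyl carbon and the amide nitrogen. The motion is a turn about the carbon-nitrogen bond of a tertiary amide. In the form it leaves C2 stands on the side of O6, and in the form it reaches C4 does. A neural network potential named OrbMol v2 supplied the energies and coordinates.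

Working blind from the drawing, the forecaster began with the axis: donation from nitrogen into the carbonyl gave it partial double-bond character, and turning it would break that overlap. The saddle, the forecaster reasoned, would therefore carry a roughly perpendicular, pyramidalised nitrogen and an axis stretched toward an ordinary single bond. An ordinary tertiary amide in the gas phase already seemed to have a fairly modest barrier, and here the branched groups on C8 and N1 pressed together in the untwisted form, so twisting would relieve some crowding and bring the barrier down. At the start the forecaster saw branched C4 beside the cyclohexane ring, the worst pairing, with slim C2 facing O6. At the end C4 would lie beside the small oxygen and the methylene would face the ring, which made the end look somewhat more stable. The flexible tail and the aromatic ring might shift this a little, but the forecaster trusted the sign, and starting from the more strained form trimmed the barrier further.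

Now the calculation, starting at the axis. In the form it leaves C8-N1 is 1.37 Å, at the saddle point 1.43 Å, in the form it reaches 1.37 Å. The guess for the axis at the saddle point, 1.44 Å, turned out 0.01 Å too long. The torsion O6-C8-N1-C4 reads 74° in the transition state, against about 170° in the form it leaves and about 10° in the form it reaches. At the saddle point the sum of the three bond angles at N1 comes to about 350°; it is 360° in the form it leaves and 360° in the form it reaches. Only one of the two ways over the top was computed. At the saddle point C2 and C4 straddle the carbonyl plane and lean toward O6. The potential mimics ωB97M-V/def2-TZVPD. C2-C5 turns as well on the way: in the form it leaves the torsion N1-C2-C5-C9 is about -75°, at the transition state -77°, in the form it reaches about 10°. C8-C3 turns as well on the way: the dihedral angle N1-C8-C3-C7 reads -54° in the transition structure, against about 165° in the form it leaves and about 40° in the form it reaches. The zero is the starting form, with gas-phase electronic energy. The turn costs a 26.7 kcal/mol barrier. The path was traced from one initial conformer. The forecast of 14.5 kcal/mol for the barrier ended up 12.2 kcal/mol too low. The end lies 7.9 kcal/mol above the start. The end form then faces a barrier of 18.8 kcal/mol for the way back. For end minus start the guess was -1.3 kcal/mol, 9.2 kcal/mol too low.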